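`C1CO[B:8]([CH2:6][CH:1]=[CH2:2])O1.C=C[CH:5]=[O:7]`

C2-C5 forms and B8-O7 forms; C6-B8 breaks. Those are the two bonds to be made and the one to be broken. What has to be known next is where these atoms stand. One reactant is `C1CO[B:8]([CH2:6][CH:1]=[CH2:2])O1`: B8 stands in a ring with two oxygens and carries C6, and C6 is joined to C1, which is double-bonded to C2. The other reactant is `C=C[CH:5]=[O:7]`: C5 is double-bonded to O7 and carries a vinyl group. In the drawn product, `C=C[C@@H:5]([CH2:2][CH:1]=[CH2:6])[O:7][B:8]1OCCO1`, C5 carries C2 and O7 carries B8. The drawings also demand three changes of order: C1-C6 rises to a double bond, C2-C1 drops to a single bond, and O7-C5 drops to a single bond.

As drawn, from left to right, this step is an allylboration of an aldehyde.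

A drawing of the two ends leaves the path itself open. Where on the path does the transition state lie? How high is it? Do C2-C5 and C6-B8 change together, or one after the other? And how does B8-O7 stand in relation to C6-B8?

An energy or a bond order means nothing until its terms are fixed. Unless something else is named, an energy here is an electronic energy at B3LYP-D3(BJ)/def2-SVP in the gas phase, and a barrier is counted from the complex of the two partners. Bond orders are Wiberg bond orders in the IAO basis and charges are IAO charges.

Where, then, is the transition state? The transition state comes at 59% of the stretch of the path in which the bonds change, and judged by how far the bond changes have come, the transition state is central. A claim like that needs a look at the structure itself. The optimised structure has the reacting atoms in a ring of six atoms, a chair. The pairs to inspect there are C5 and C2, O7 and B8, C6 and B8, each with its distance and its bond order, along with the height of the path. In the calculation, at 59% of the stretch of the path in which the bonds change the electronic energy at B3LYP-D3(BJ)/def2-SVP in the gas phase is 8.4 kcal/mol above the complex of the two partners, with C2-C5 at 2.23 Å (bond order 0.33), B8-O7 at 1.52 Å (0.73), C6-B8 at 1.75 Å (0.65).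

How high is the climb, counted properly? The calculation gives a barrier of 8.4 kcal/mol in electronic energy above the complex of the two partners at B3LYP-D3(BJ)/def2-SVP in the gas phase. Beside it stands a barrier of 12.1 kcal/mol in electronic energy above the complex of the two partners at ωB97M-V/def2-TZVP//B3LYP-D3(BJ)/def2-SVP in the gas phase.

One structure cannot answer the question of timing; that takes the whole path. Does the carbon-boron bond wait for the new carbon-carbon bond, or do the two move as one? Along the path C2-C5 and C6-B8 change together. In figures, C2-C5 is half changed at 66% of the stretch of the path in which the bonds change, and C6-B8 is half changed at 69% of that stretch.

That leaves B8-O7. Does it keep pace with C6-B8? Along the path C6-B8 lags behind B8-O7, and B8-O7 is half changed at 43% of the stretch of the path in which the bonds change. Does any of this split the path into separate stages? Along the path the bonds change in one stage.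

One more place needs checking: where the stretch of bond change closes, with the same three pairs of atoms in view, and with the question of whether anything remains of the carbon-boron contact. In the computed path, at 100% of the stretch of the path in which the bonds change the electronic energy at B3LYP-D3(BJ)/def2-SVP in the gas phase is 18.9 kcal/mol below the complex of the two partners, with C2-C5 at 1.56 Å (bond order 0.94), B8-O7 at 1.36 Å (1.09), C6-B8 at 2.43 Å (0.10). At 100% of that stretch the path is not yet at its end: the energy there lies 10.9 kcal/mol above the minimum at the product end of the path. The calculation finds for the step a -29.8 kcal/mol reaction energy in electronic energy between the minima at the two ends of the path at B3LYP-D3(BJ)/def2-SVP in the gas phase.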